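Which bonds have to be made and broken on the way from `c1cc(-c2ccoc2)[n:7][c:4]([N:1]=[N+:5]=[N-:3])c1` to `c1cc(-c2ccoc2)[n:7]2[n:3][n:5][n:1][c:4]2c1`?

As drawn, from left to right, this step is an azide-tetrazole ring closure.

Start with N7-N3, the new bond. N7 is the ring nitrogen of the pyridine on the left, and N3 is the terminal nitrogen of the azide group, the atom with the negative formal charge. The drawing marks no bond that breaks.

The left-hand molecule is a pyridine with two substituents: the azide group on C4, and a furan ring on the other carbon joined to N7. Its azide chain runs from N1, bound to C4 by a single bond, through N5, with the positive formal charge, to N3, and it is drawn with two double bonds.

The right-hand molecule is a neutral fused bicycle with no formal charges. A new five-membered ring of four nitrogens and one carbon shares an edge with the six-membered ring. N7 and C4 are the two fusion atoms, and N7-N3 is the bond that closes the new ring. C4-N1 gains double-bond character.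

Energies, geometries and harmonic frequencies alike come from B3LYP-D3(BJ)/def2-SVP, gas phase; for both reaction energies the reactant side's energy is taken off the product side's: a difference between the reactant and the product, each at its lowest located minimum; throughout this class one molecule becomes another.

This step's reaction energy is 0.0 kcal/mol in electronic energy and 1.3 kcal/mol with zero-point energy: a correction of +1.3 kcal/mol.

The correction is a change in zero-point energy, the energy that every vibration keeps even at absolute zero: no molecule is gained or lost here, so the correction reflects stiffer or softer vibrations, not more or fewer of them.

Over 14,077 computed steps of every class in which one molecule becomes another (up to 26 non-hydrogen atoms), around a median of 0.0 kcal/mol, four in five of the corrections lie from -0.9 kcal/mol to +1.8 kcal/mol; for any such step of a class not counted here the electronic reaction energy stands as the estimate; margin 1.8 kcal/mol.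

The 401 steps counted for this class have their median correction at +1.0 kcal/mol, and four in five of the corrections lie between +0.9 kcal/mol and +1.7 kcal/mol; the step told here stands inside that range.

For a further step of the class: add 1.0 kcal/mol to its electronic reaction energy to obtain the one with zero-point energy; margin 0.7 kcal/mol, that range's farthest reach from its median; both margins are on the correction between the two kinds of energy, neither on the level's own error.

Here the rule by the count of molecules leaves 0.0 kcal/mol as it stands, and the calculation gives 1.3 kcal/mol: a gap of 1.3 kcal/mol, inside that rule's margin of 1.8 kcal/mol.

The class's rule, worked likewise: 0.0 kcal/mol plus 1.0 kcal/mol gives 1.0 kcal/mol, 0.3 kcal/mol from the computed 1.3 kcal/mol, inside the class's margin of 0.7 kcal/mol; here the class's rule comes nearer. B3LYP-D3(BJ)/def2-SVP puts this step's electronic reaction energy too high: on the same geometries ωB97M-V/def2-TZVP gives -4.7 kcal/mol. With zero-point energy that makes -3.4 kcal/mol, which is downhill, not uphill.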